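Let us begin at the reacting atoms, with the groups you can read off this drawing: `C[N:2]=[C:9]=[N:4]c1cccc(Cl)c1.C[C:8](=[O:5])[OH:7]>>C/[N:2]=[C:9](/[NH:4]c1cccc(Cl)c1)[O:5][C:8](C)=[O:7]`. C9 carries two nitrogens, N2 and N4, and nothing else. N2 bears a methyl group. N4 bears a phenyl ring with a chlorine meta to it. C8 bears a methyl group and two oxygens, O5 and O7, and O7 holds H7. As drawn, from left to right, this step is an addition of a carboxylic acid to a carbodiimide over a ring of six, giving the O-acylisourea. What are the molecules on the left? One is the carbodiimide, with C9 doubly bonded to both N2 and N4. The other is acetic acid, with O5 as its carbonyl oxygen and O7 as its hydroxyl oxygen. And on the right? You have one molecule, holding all the atoms of both partners. Which bonds are new there? N4-H7 forms, and C9-O5 forms. Which bond is gone? O7-H7 breaks: H7 passes from O7 to N4. Now look at the pairs of atoms bonded on both sides. N4-C9 drops to a single bond, and N4 now carries the former H7, its chlorophenyl ring and C9. What about the acid's carbon? O5-C8 drops to a single bond, and C8-O7 rises to a double bond. The carbonyl oxygen of the product is O7, and O5 links C8 to C9. Where does that leave C9? It has three neighbours: N2 through a double bond, N4 and O5 through single bonds. Electronic energies in the gas phase are used throughout; one set of geometries, optimised at B3LYP-D3(BJ)/def2-SVP, serves both levels; reaction energies are differences between the separate, relaxed molecules of the two sides. This step's reaction energy is -19.8 kcal/mol at B3LYP-D3(BJ)/def2-SVP and -12.4 kcal/mol at B3LYP-D3(BJ)/def2-TZVP; the shift is +7.4 kcal/mol. Among the 49 steps counted for this class, shifts run from +6.1 kcal/mol to +7.3 kcal/mol in eight cases of ten, with a median of +6.5 kcal/mol; among those counted, this step lies over that span. With a further step of this class in hand, the estimate of the reaction energy at B3LYP-D3(BJ)/def2-TZVP is the value at B3LYP-D3(BJ)/def2-SVP plus 6.5 kcal/mol, with a margin of 0.8 kcal/mol, that span's farthest reach from its median; that margin is on the change of level alone. For this step the rule yields -19.8 kcal/mol plus 6.5 kcal/mol, that is -13.3 kcal/mol, against -12.4 kcal/mol at B3LYP-D3(BJ)/def2-TZVP; the difference, 0.9 kcal/mol, is outside the margin.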